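Two carbon-carbon bonds have to form between `C/[N+:5]([CH2-:1])=[CH:8]\[C:2](C)=O` and `C/[CH:7]=[CH:3]\CO`. None has to break, and C3-C7 and N5-C8 each drop to a single bond. In the first molecule C1 and C8 both stand on N5, and the carbonyl carbon C2 hangs on C8. In the second, C7 carries the methyl group and C3 the hydroxymethyl group.

Which alkene carbon goes to C8? The structures allow both answers. One is drawn in `C/[N+:5]([CH2-:1])=[CH:8]\[C:2](C)=O.C/[CH:7]=[CH:3]\CO>>C[N:5]1[CH2:1][C@H:7](C)[C@H:3](CO)[C@@H:8]1[C:2](C)=O`: C8-C3 forms, and C1-C7 forms in the same step. The other is drawn in `CC(=O)/[CH:8]=[N+:5](\C)[CH2-:1].C/[CH:7]=[CH:3]\CO>>CC(=O)[C@H:8]1[N:5](C)[CH2:1][C@H:3](CO)[C@@H:7]1C`: here C8-C7 and C1-C3 are the new bonds. In the first pairing the hydroxymethyl group ends up on the ring carbon next to C8, and in the second the methyl group does.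

Does a pairing settle the path? It does not, for each pairing comes in two shapes. Path 3 and path 4 share the first pairing, path 3 being endo and path 4 exo. Path 2 and path 1 share the second, path 2 being exo and path 1 endo. All four are s-cis at the carbonyl group on C8. Path 3 leads to `CC(=O)[C@H]1[C@@H](CO)[C@@H](C)CN1C`, path 2 to `CC(=O)[C@@H]1[C@@H](C)[C@@H](CO)CN1C`, path 1 to `CC(=O)[C@H]1[C@@H](C)[C@@H](CO)CN1C` and path 4 to `CC(=O)[C@H]1[C@H](CO)[C@H](C)CN1C`, each with a ring of five atoms.

Three questions stay open. Which new bond is the shorter at each saddle point? How high is each barrier? Do the products differ in reaction energy?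

The lengths can be taken up path by path. Where progress and charge come up, by bond order is meant the Wiberg bond order in the IAO basis, by charge the IAO charge, at B3LYP-D3(BJ)/def2-SVP. The transition state is early in all four paths. For the endo approach that joins C3 to C8, C8-C3 at the transition state of path 3, 2.52 Å, is longer than C1-C7, 2.18 Å. In the exo approach that joins C7 to C8, C8-C7 at the transition state of path 2, 2.52 Å, is longer than C1-C3, 2.24 Å. With that same pairing in the endo shape, C1-C3 at the transition state of path 1, 2.21 Å, is shorter than C8-C7, 2.54 Å. Back at the pairing of C3 with C8, now exo, C1-C7 at the transition state of path 4, 2.24 Å, is shorter than C8-C3, 2.54 Å.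

Now the energies, for which the setting, unless another is named: electronic energy, ωB97M-V/def2-TZVP//B3LYP-D3(BJ)/def2-SVP, the gas phase, with a barrier measured from the separated molecules. In rising order of the barrier in electronic energy above the separated molecules at ωB97M-V/def2-TZVP//B3LYP-D3(BJ)/def2-SVP in the gas phase: path 3, 0.9 kcal/mol; path 2, 3.0 kcal/mol, and path 1, 3.5 kcal/mol, and path 4, 3.7 kcal/mol, about the same.

With all four barriers in view, the verdict can stand. Path 3 is favoured over path 2, of the paths computed. Set against the exo path of the other pairing, the barrier in electronic energy above the separated molecules at ωB97M-V/def2-TZVP//B3LYP-D3(BJ)/def2-SVP in the gas phase of path 3 lies 2.1 kcal/mol below that of path 2. Against the endo path of that other pairing, the barrier in electronic energy above the separated molecules at ωB97M-V/def2-TZVP//B3LYP-D3(BJ)/def2-SVP in the gas phase of path 3 lies 2.6 kcal/mol below that of path 1. Against the exo path of its own pairing, the barrier in electronic energy above the separated molecules at ωB97M-V/def2-TZVP//B3LYP-D3(BJ)/def2-SVP in the gas phase of path 3 lies 2.8 kcal/mol below that of path 4.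

Do the products separate the paths as well? In rising order of the reaction energy in electronic energy between the separate, relaxed molecules of the two sides at ωB97M-V/def2-TZVP//B3LYP-D3(BJ)/def2-SVP in the gas phase: path 3, -64.5 kcal/mol, and path 2, -64.2 kcal/mol, and path 4, -64.1 kcal/mol, and path 1, -63.5 kcal/mol, about the same.

And the charge at the methylene end of the dipole? The two endo paths show -0.18 e on C1 at the transition state of path 3 and -0.19 e on C1 at the transition state of path 1. The two exo paths show -0.19 e on C1 at the transition state of path 2 and -0.21 e on C1 at the transition state of path 4.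

A second set of barriers comes from the functional used for the geometries. The set holds a barrier on path 3 of -5.1 kcal/mol in electronic energy above the separated molecules at B3LYP-D3(BJ)/def2-SVP in the gas phase. Beside it stands a barrier on path 2 of 0.1 kcal/mol in electronic energy above the separated molecules at B3LYP-D3(BJ)/def2-SVP in the gas phase. Then comes a barrier on path 1 of 0.2 kcal/mol in electronic energy above the separated molecules at B3LYP-D3(BJ)/def2-SVP in the gas phase. The fourth entry is a barrier on path 4 of -0.1 kcal/mol in electronic energy above the separated molecules at B3LYP-D3(BJ)/def2-SVP in the gas phase.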